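I start from the drawing: `C[C:8](=[CH2:4])[O:9][CH2:7]/[CH:2]=[CH:5]/c1cccc([N+](=O)[O-])c1>>C[C:8]([CH2:4][C@@H:5](c1cccc([N+](=O)[O-])c1)[CH:2]=[CH2:7])=[O:9]`. C5 carries a phenyl ring with a nitro group in the meta position, and C5 is doubly bonded to C2. C7 is a methylene group between C2 and the oxygen O9. On the other side of O9 stands C8, which carries a methyl group and is doubly bonded to the methylene end C4. I commit to the bond changes now. C4-C5 forms. O9-C7 breaks. C8-O9 rises to a double bond, and so does C7-C2. C4-C8 drops to a single bond, and so does C2-C5. As drawn, from left to right, this step is a Claisen-type [3,3]-sigmatropic rearrangement of an allyl vinyl or allyl aryl ether, sulfide or amine.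

The saddle point and the minima on both sides were optimised at B3LYP-D3(BJ)/def2-SVP in gas phase. Every other level here is a single point on those geometries. At the saddle point, the reacting atoms form a ring of six atoms, a boat. How high is the barrier? How far does that number differ from level to level?

I need a convention before any energy: unless the sentence names something else, read every energy as electronic energy at B3LYP-D3(BJ)/def2-SVP in the gas phase and every barrier as measured from the reactant at its lowest located minimum. The geometry's own level gives a barrier of 30.0 kcal/mol above the reactant at its lowest located minimum, in electronic energy at B3LYP-D3(BJ)/def2-SVP in the gas phase. For the whole step it gives a reaction energy of -15.0 kcal/mol between the reactant and the product, each at its lowest located minimum, in electronic energy at B3LYP-D3(BJ)/def2-SVP in the gas phase.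

Now I keep the basis set and remove the dispersion term. That single point gives a barrier of 35.4 kcal/mol above the reactant at its lowest located minimum, in electronic energy at B3LYP/def2-SVP//B3LYP-D3(BJ)/def2-SVP in the gas phase. For the whole step I read a reaction energy of -11.4 kcal/mol between the reactant and the product, each at its lowest located minimum, in electronic energy at B3LYP/def2-SVP//B3LYP-D3(BJ)/def2-SVP in the gas phase. At B3LYP-D3(BJ)/def2-SVP, in electronic energy, the D3(BJ) dispersion term lowers the barrier, counted from the reactant at its lowest located minimum, by 5.4 kcal/mol.

Next I restore the dispersion term and change the basis set alone. One single point gives a barrier of 28.1 kcal/mol above the reactant at its lowest located minimum, in electronic energy at B3LYP-D3(BJ)/6-31G(d)//B3LYP-D3(BJ)/def2-SVP in the gas phase. The step comes with a reaction energy of -16.0 kcal/mol between the reactant and the product, each at its lowest located minimum, in electronic energy at B3LYP-D3(BJ)/6-31G(d)//B3LYP-D3(BJ)/def2-SVP in the gas phase. Set against B3LYP-D3(BJ)/def2-SVP, B3LYP-D3(BJ)/6-31G(d)//B3LYP-D3(BJ)/def2-SVP lowers the barrier, counted from the reactant at its lowest located minimum, by 1.9 kcal/mol; both barriers are in electronic energy in the gas phase.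

I change the basis set once again. This single point gives a barrier of 28.1 kcal/mol above the reactant at its lowest located minimum, in electronic energy at B3LYP-D3(BJ)/def2-TZVP//B3LYP-D3(BJ)/def2-SVP in the gas phase. The step now carries a reaction energy of -14.8 kcal/mol between the reactant and the product, each at its lowest located minimum, in electronic energy at B3LYP-D3(BJ)/def2-TZVP//B3LYP-D3(BJ)/def2-SVP in the gas phase. Set against B3LYP-D3(BJ)/def2-SVP, B3LYP-D3(BJ)/def2-TZVP//B3LYP-D3(BJ)/def2-SVP lowers the barrier, counted from the reactant at its lowest located minimum, by 1.9 kcal/mol; both barriers are in electronic energy in the gas phase.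

One level remains, with another functional and another basis set at once. It gives a barrier of 34.5 kcal/mol above the reactant at its lowest located minimum, in electronic energy at ωB97X-D/6-311+G(d,p)//B3LYP-D3(BJ)/def2-SVP in the gas phase. The step comes with a reaction energy of -19.5 kcal/mol between the reactant and the product, each at its lowest located minimum, in electronic energy at ωB97X-D/6-311+G(d,p)//B3LYP-D3(BJ)/def2-SVP in the gas phase. Set against B3LYP-D3(BJ)/def2-SVP, ωB97X-D/6-311+G(d,p)//B3LYP-D3(BJ)/def2-SVP raises the barrier, counted from the reactant at its lowest located minimum, by 4.5 kcal/mol; both barriers are in electronic energy in the gas phase.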